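Look at the two molecules as drawn, the diene `CO/[CH:5]=[CH:6]/[CH:7]=[CH2:2]` and its partner `N#C/[CH:9]=[CH:1]/Cl`. Which groups stand where? In the diene a methoxy group sits on the terminus C5, the other terminus C2 is a methylene end, and C6 and C7 lie between them. In the partner the cyano group sits on C9 and the chlorine on C1, one on each carbon of the double bond. What has to happen? Two new bonds form between the diene's ends and those two carbons, and the reacting atoms make a ring of six atoms at the transition state. In all four paths C7-C6 rises to a double bond and C5-C6, C2-C7 and C1-C9 drop to single bonds.

Where is the fork? It lies in the pairing. On the ortho paths, drawn here as `CO/[CH:5]=[CH:6]/[CH:7]=[CH2:2].N#C/[CH:9]=[CH:1]/Cl>>CO[C@@H:5]1[CH:6]=[CH:7][CH2:2][C@H:1](Cl)[C@H:9]1C#N`, C2-C1 and C5-C9 form. On the meta paths C2-C9 and C5-C1 form. Each pairing comes in two shapes, exo and endo, and you have four paths: exo ortho, exo meta, endo meta and endo ortho.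

What would you guess from these structures alone? The forecaster reasoned that the methoxy group would put the largest share of the reactive orbital on the remote end C2. It reasoned that the cyano group would make C1 the most electrophilic centre. The forecaster expected that the natural pairing would join C2 to C1 and C5 to C9, and that both meta paths would sit well above both ortho paths. The forecaster argued that the pi system of the cyano group would favour the endo paths, and it expected that each endo path would come in below its exo partner by a gap smaller than that between the pairings.

Barriers are counted from the separated molecules; unless something else is named they are given in electronic energy, in the gas phase, at ωB97M-V/def2-TZVP//B3LYP-D3(BJ)/def2-SVP. For the four barriers, the blind forecast that the barriers would rise in the order the endo ortho path, the exo ortho path, the endo meta path and the exo meta path holds as far as the calculation tells them apart: in rising order of the barrier in electronic energy above the separated molecules at ωB97M-V/def2-TZVP//B3LYP-D3(BJ)/def2-SVP in the gas phase: the exo ortho path, 17.7 kcal/mol, and the endo ortho path, 18.4 kcal/mol, about the same; the endo meta path, 20.7 kcal/mol, and the exo meta path, 20.7 kcal/mol, about the same.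

What of the two ortho paths? The barrier in electronic energy above the separated molecules at ωB97M-V/def2-TZVP//B3LYP-D3(BJ)/def2-SVP in the gas phase of the endo ortho path and that of the exo ortho path lie 0.7 kcal/mol apart, which counts as about the same, and the exo ortho path and the endo ortho path lie too close to name a winner. Now set the meta paths beside the exo ortho path. The barrier in electronic energy above the separated molecules at ωB97M-V/def2-TZVP//B3LYP-D3(BJ)/def2-SVP in the gas phase of the exo meta path lies 3.0 kcal/mol above that of the exo ortho path. The barrier in electronic energy above the separated molecules at ωB97M-V/def2-TZVP//B3LYP-D3(BJ)/def2-SVP in the gas phase of the endo meta path lies 3.0 kcal/mol above that of the exo ortho path. Across the series the calculation finds a range of 3.0 kcal/mol between the lowest and the highest value of the barrier in electronic energy above the separated molecules at ωB97M-V/def2-TZVP//B3LYP-D3(BJ)/def2-SVP in the gas phase in the series.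

And the products? The exo ortho product `CO[C@@H]1C=CC[C@H](Cl)[C@H]1C#N` comes to a reaction energy of -43.0 kcal/mol in electronic energy between the separate, relaxed molecules of the two sides at ωB97M-V/def2-TZVP//B3LYP-D3(BJ)/def2-SVP in the gas phase on the exo ortho path. The adduct `CO[C@@H]1C=CC[C@@H](C#N)[C@@H]1Cl` comes to a reaction energy of -43.0 kcal/mol in electronic energy between the separate, relaxed molecules of the two sides at ωB97M-V/def2-TZVP//B3LYP-D3(BJ)/def2-SVP in the gas phase on the exo meta path. The adduct `CO[C@H]1C=CC[C@@H](C#N)[C@@H]1Cl` comes to a reaction energy of -42.2 kcal/mol in electronic energy between the separate, relaxed molecules of the two sides at ωB97M-V/def2-TZVP//B3LYP-D3(BJ)/def2-SVP in the gas phase on the endo meta path. The adduct `CO[C@@H]1C=CC[C@@H](Cl)[C@@H]1C#N` comes to a reaction energy of -43.4 kcal/mol in electronic energy between the separate, relaxed molecules of the two sides at ωB97M-V/def2-TZVP//B3LYP-D3(BJ)/def2-SVP in the gas phase on the endo ortho path.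

Now step into the transition states. The charges are IAO charges and the bond orders are of Wiberg's kind, in the IAO basis, at B3LYP-D3(BJ)/def2-SVP. How far have the new bonds come? The transition state is early in all four paths. Take the ortho pair: on average the two forming bonds stand at 33% of their change in bond order at the transition state of the exo ortho path, and on average the two forming bonds stand at 36% of their change in bond order at the transition state of the endo ortho path. Take the meta pair: on average the two forming bonds stand at 38% of their change in bond order at the transition state of the exo meta path, and on average the two forming bonds stand at 38% of their change in bond order at the transition state of the endo meta path.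

Do the two new bonds keep pace with each other? In rising order of the synchronicity at the transition state: the exo ortho path, 0.59; the endo ortho path, 0.67; the endo meta path, 0.92; the exo meta path, 0.98. Bond by bond, at the transition state of the exo ortho path, C2-C1 is further along than C5-C9, and at the transition state of the endo ortho path, C2-C1 is further along than C5-C9. For the meta pairing the calculation has this entry: at the transition state of the exo meta path, C2-C9 and C5-C1 are about equally far along.

Where does charge sit on the partner's two carbons? Look at C1 with a charge of -0.09 e at the transition state of the exo ortho path and C9 with a charge of -0.27 e. Next you find C1 with a charge of -0.10 e at the transition state of the endo ortho path and C9 with a charge of -0.25 e. Turn then to C9 with a charge of -0.19 e at the transition state of the exo meta path and C1 with a charge of -0.15 e. Beside them stand C9 with a charge of -0.18 e at the transition state of the endo meta path and C1 with a charge of -0.17 e.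

How do the four barriers read at the level of the geometries? Start with a barrier of 10.7 kcal/mol in electronic energy above the separated molecules at B3LYP-D3(BJ)/def2-SVP in the gas phase on the exo ortho path. Then comes a barrier of 14.5 kcal/mol in electronic energy above the separated molecules at B3LYP-D3(BJ)/def2-SVP in the gas phase on the exo meta path. Next stands a barrier of 14.9 kcal/mol in electronic energy above the separated molecules at B3LYP-D3(BJ)/def2-SVP in the gas phase on the endo meta path. Beside these you have a barrier of 11.4 kcal/mol in electronic energy above the separated molecules at B3LYP-D3(BJ)/def2-SVP in the gas phase on the endo ortho path.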